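`Fc1cccc(/[CH:2]=[CH:7]/[CH2:8][O:1][C:3]#[N:9])c1`

Notes on the drawing. C2 carries the aryl ring and one hydrogen; the ring is a benzene ring with a fluorine meta to the ring carbon bonded to C2. C7, next along, carries one hydrogen and is bonded to C8. C8 is a methylene carbon and holds O1. O1 holds C3, and C3 is triple-bonded to N9, which puts a cyano group on oxygen at the end of the chain. The double bond between C2 and C7 is drawn trans, with the aryl ring and C8 on opposite sides of it. The fluorine is the only substituent on the aryl ring, and it sits on none of the reacting atoms.

Full reactant: `Fc1cccc(/[CH:2]=[CH:7]/[CH2:8][O:1][C:3]#[N:9])c1`. The atoms in play, in chain order, are C2, C7, C8, O1, C3 and N9, and at the transition state they form a ring of six atoms. N9-C2 forms, tying the nitrogen end of the chain to the carbon with the aryl ring, and O1-C8 breaks, cutting the oxygen from the methylene carbon. C7-C2 drops to a single bond and C8-C7 rises to a double bond. N9-C3 goes from triple to double, and C3-O1 rises to a double bond.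

Product: `Fc1cccc([C@@H:2]([N:9]=[C:3]=[O:1])[CH:7]=[CH2:8])c1`, an isocyanate. N9 is bonded to C2, C3 is the middle atom of the isocyanate group, and O1 is its end atom. C2 holds four different groups: the aryl ring, its hydrogen, N9 and C7. It is a stereocentre, drawn as one configuration. C7 and C8 make up a vinyl group with C8 as the methylene end. The aryl ring stays on C2, and the fluorine keeps its meta position.

This reaction's class has a card, which rests on 46 reactions of our own computing; each is, as drawn, a [3,3]-sigmatropic rearrangement of an allylic cyanate or thiocyanate to an isocyanate or isothiocyanate, and has a path that joins its two ends; all of them vary in the (E) group on the end carbon of the allyl part of the cyanate. A barrier counts from the minimum at the reactant end of the path; all energies are electronic, at ωB97M-V/def2-TZVP//B3LYP-D3(BJ)/def2-SVP in the gas phase. The card's barriers have a median of 18.0 kcal/mol; eight of ten lie between 13.1 kcal/mol and 19.0 kcal/mol. As an estimate for a member left out, the median of the others has a mean absolute error of 1.6 kcal/mol; for 76% of the members it lies within two kcal/mol. Made without this reaction, the estimate is 18.0 kcal/mol. The barrier from the calculation itself is 18.4 kcal/mol. That lies inside the span of the card's middle eight tenths. The estimate came out 0.4 kcal/mol too low, a miss smaller than the card's mean error of 1.6 kcal/mol. At the saddle point, for N9-C2 the card's middle eight tenths run from 2.42 Å to 2.59 Å, the card's estimate is 2.49 Å, the calculated length 2.50 Å; for O1-C8 the card's middle eight tenths run from 2.03 Å to 2.10 Å, the card's estimate is 2.06 Å, the calculated length 2.10 Å. The saddle point is central, judged by how far the bond changes have come.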